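`O=c1o[cH:9][cH:3][cH:5][c:7]1Cl.[CH:8]#[CH:1]>>O=C1O[C@@H:9]2[CH:3]=[CH:5][C@@:7]1(Cl)[CH:8]=[CH:1]2`

`O=c1o[cH:9][cH:3][cH:5][c:7]1Cl.COB(OC)[C:8]#[CH:1]>>COB(OC)[C:8]1=[CH:1][C@@H:9]2OC(=O)[C@@:7]1(Cl)[CH:5]=[CH:3]2`

As drawn, from left to right, either reaction is a Diels-Alder reaction of a 2-pyrone with an alkyne.

Same in both reactions: the pyrone. It is a six-membered unsaturated lactone. Going round the ring: ring oxygen, C9, C3, C5, C7, carbonyl carbon, back to the ring oxygen. C7 carries the chlorine; C9, C3 and C5 carry one hydrogen each. C7 and C9 are the two ends of the diene. The partner is an alkyne with the triple bond C8-C1. In the hydrogen member it is acetylene itself, with a hydrogen on C8 and one on C1. In the dimethoxyboryl member, C1 still has its hydrogen and C8 carries the dimethoxyboryl group: a boron atom with two methoxy groups, attached to C8 through the boron. That group is the one change, and it sits directly on C8, a reacting atom.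

Bonds, once for both: C7-C8 forms and C9-C1 forms. Nothing breaks as drawn. In the pyrone, C5-C3 rises to a double bond, C7-C5 drops to a single bond, and C3-C9 drops to a single bond. C8-C1 drops to a double bond.

Both products are bridged bicyclic lactones. The bridgeheads C7 and C9 are linked by three two-atom bridges: the alkene C5-C3, the alkene C8-C1, and the lactone's carbonyl carbon with its oxygen. C7 keeps the chlorine. In the dimethoxyboryl member's product the group stays on C8, an alkene carbon right next to that chlorine-bearing bridgehead.

No structure is optimised anew for either level: the geometries are those of B3LYP-D3(BJ)/def2-SVP; all barriers here are electronic energies in the gas phase; two barriers that lie 1.0 kcal/mol or less apart count as too close to call; either member's barrier starts from the separated molecules.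

At B3LYP-D3(BJ)/def2-SVP the calculation gives 17.9 kcal/mol for the hydrogen member and 11.8 kcal/mol for the dimethoxyboryl member: the dimethoxyboryl member has the lower one, by 6.1 kcal/mol.

At ωB97M-V/def2-TZVP the barrier is 21.9 kcal/mol for the hydrogen member and 18.5 kcal/mol for the dimethoxyboryl member; the dimethoxyboryl member's is the lower by 3.4 kcal/mol.

Going from B3LYP-D3(BJ)/def2-SVP to ωB97M-V/def2-TZVP, the barrier of the hydrogen member moves by +4.0 kcal/mol, that of the dimethoxyboryl member by +6.7 kcal/mol; the gap, the dimethoxyboryl member's barrier less the hydrogen member's, goes from -6.1 kcal/mol to -3.4 kcal/mol: a move of 2.7 kcal/mol.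

Among 533 counted pairs that 315 reactions of the class form, a barrier's move has a median size of 4.6 kcal/mol, a gap's move one of 0.6 kcal/mol, and eight of ten gaps move by no more than 1.4 kcal/mol; of the 344 pairs whose gap is called at B3LYP-D3(BJ)/def2-SVP, the order is kept at ωB97M-V/def2-TZVP by 251, turned round by 14 and too close to call for 79; the count holds this pair too.

For a further pair of this class, the gap at ωB97M-V/def2-TZVP is estimated as the gap at B3LYP-D3(BJ)/def2-SVP, plus or minus 1.4 kcal/mol in eight cases of ten; the barriers themselves move at least twice as far: 4.6 kcal/mol in the median against 0.6 kcal/mol; how true either level is lies outside these numbers.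

This pair's gap moves by 2.7 kcal/mol, beyond the 1.4 kcal/mol that eight of ten keep; the pair's order holds: the dimethoxyboryl member has the lower barrier at B3LYP-D3(BJ)/def2-SVP and at ωB97M-V/def2-TZVP.

How often such an estimate holds was counted on some computed cases of the class; for further cases it may hold less often.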